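Which bonds have to be made and broken in `Cl[C:9]1=[CH:8][CH:7]=[CH:3]C1.N#C[C:5]#[C:2]C#N>>N#C[C:5]1=[C:2](C#N)[C@@H:3]2C[C@@:9]1(Cl)[CH:8]=[CH:7]2`?

The bonds to make are C9-C5 and C3-C2, and no bond breaks outright. As drawn, from left to right, this step is a Diels-Alder reaction with an alkyne as the dienophile.

Let us read the two molecules atom by atom. The ring molecule, `Cl[C:9]1=[CH:8][CH:7]=[CH:3]C1`, is a five-membered carbon ring. It runs through C9, C8, C7 and C3 to an unlabelled methylene group, which closes back onto C9. C9 bears the chlorine atom and has a double bond to C8. C8 and C7 each bear one hydrogen, and a single bond joins them. C7 has a double bond to C3, and C3 bears one hydrogen and the methylene group. The four carbons C9, C8, C7 and C3 are the diene, with C9 and C3 as its ends.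

The other molecule, `N#C[C:5]#[C:2]C#N`, is the alkyne. C5 and C2 share the triple bond, and each of them bears a cyano group. The labels say which end goes where: C5 joins C9, and C2 joins C3.

Now the bond changes in turn. C9-C5 forms, and C3-C2 forms. C9-C8 drops to a single bond, and C7-C3 drops to a single bond. C8-C7 rises to a double bond. C5-C2 drops from a triple bond to a double bond. At the saddle point the reacting atoms form a ring of six atoms.

What is new in `N#C[C:2]1=[C:5](C#N)[C@:9]2(Cl)[CH:8]=[CH:7][C@H:3]1C2` is a six-membered ring through C9, C5, C2, C3, C7 and C8, with the methylene group as a bridge from C9 to C3. C9 is now a saturated carbon bearing the chlorine atom, and C3 is a saturated carbon bearing one hydrogen.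

In this class two molecules meet at the saddle point; level, geometries and harmonic frequencies: B3LYP-D3(BJ)/def2-SVP; ideal gases, 298.15 K, 1 atm each; barriers count from the separated molecules. From electronic to Gibbs free energy a barrier adds three changes: zero-point energy, thermal enthalpy, and entropy times minus the temperature. The barrier goes from 7.2 kcal/mol in electronic energy to 19.4 kcal/mol in free energy: by +12.2 kcal/mol. The entropy term alone comes to +11.8 kcal/mol: at the saddle point two molecules move as one unit, and free motion has turned into vibration. 78 reactions counted for the class: a median correction of +12.2 kcal/mol, four in five between +11.3 kcal/mol and +12.6 kcal/mol; here it lies inside that range. Among these reactions a correction of +12.2 kcal/mol brought the electronic barrier to the one in free energy, within a margin of 0.9 kcal/mol, in at least four cases in five. 7.2 kcal/mol plus 12.2 kcal/mol makes 19.4 kcal/mol; computed: 19.4 kcal/mol; the gap, 0.0 kcal/mol, lies inside the margin.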